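In `C[C:1](=O)[O:7]/[CH:3]=[N:6]/C(F)(F)F>>C[C:1](=O)[N:6](C(F)(F)F)[CH:3]=[O:7]`, the bonds to deal with are N6-C1, which has to be made, and O7-C1, which has to be broken. The step drawn here, read from left to right, is a Mumm rearrangement. The reactant, `C[C:1](=O)[O:7]/[CH:3]=[N:6]/C(F)(F)F`, is an isoimide: an acetyl group stands on O7, and O7 is joined by a single bond to C3, the carbon of a carbon-nitrogen double bond. The product, `C[C:1](=O)[N:6]([CH:3]=[O:7])C(F)(F)F`, is an imide: N6 carries an acetyl group and a formyl group, and it has no double bond of its own. O7, C3 and N6 make a chain of three atoms, and C1 is bonded to one end of that chain on the reactant side and to the other end on the product side. C1 is the carbonyl carbon of the acetyl group. C3-O7 rises to a double bond, and that bond is the carbonyl of the new formyl group. C3-N6 drops to a single bond. C3 bears one hydrogen, and N6 bears a trifluoromethyl group. Neither molecule holds a ring as drawn. Both reaction energies are differences between the reactant and the product, each at its lowest located minimum, product side less reactant side; geometries, harmonic frequencies and energies are all computed at B3LYP-D3(BJ)/def2-SVP in the gas phase; throughout this class one molecule becomes another. A correction of +0.3 kcal/mol leads from this step's reaction energy of -10.2 kcal/mol in electronic energy to -9.9 kcal/mol with zero-point energy. The correction is a change in zero-point energy, the energy that every vibration keeps even at absolute zero: no molecule is gained or lost here, so the correction reflects stiffer or softer vibrations, not more or fewer of them. Taking every class together, over 14,077 computed steps in which one molecule becomes another, none larger than 26 non-hydrogen atoms, the median of the corrections is 0.0 kcal/mol and four in five fall between -0.9 kcal/mol and +1.8 kcal/mol; a step of an unknown class can go by its electronic reaction energy alone, give or take 1.8 kcal/mol. Within the class, over 147 counted steps, the correction has its median at +0.9 kcal/mol; +0.4 kcal/mol to +1.1 kcal/mol holds four of five; this step lies under that range. The reaction energy with zero-point energy of a further step of this class is estimated by its electronic reaction energy plus 0.9 kcal/mol, the margin being 0.5 kcal/mol (how far that range reaches from its median); neither margin says how accurate a reaction energy is at this level: each measures the spread of the correction. This step by the coarser rule: -10.2 kcal/mol unchanged, against -9.9 kcal/mol from the calculation, a gap of 0.3 kcal/mol, inside that rule's margin of 1.8 kcal/mol. The class's rule yields -10.2 kcal/mol plus 0.9 kcal/mol, that is -9.3 kcal/mol, and leaves 0.6 kcal/mol to the computed -9.9 kcal/mol: outside the class's margin of 0.5 kcal/mol; on this step the rule by the count of molecules is the closer of the two.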